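`C1CC1[N+:7](=[CH2:6])[O-:5].C[C:4](C)=[CH:3]C(F)(F)F`

We change one group and nothing else: the group on C3 of the alkene is trifluoromethyl in `CC(C)=CC(F)(F)F` and nitro in `CC(C)=C[N+](=O)[O-]`. Both alkenes meet the same partner, `C=[N+]([O-])C1CC1`. Let us write out the two reactions with their labels: `C1CC1[N+:7](=[CH2:6])[O-:5].C[C:4](C)=[CH:3]C(F)(F)F>>C[C:4]1(C)[CH2:6][N:7](C2CC2)[O:5][C@H:3]1C(F)(F)F` for the trifluoromethyl member and `C1CC1[N+:7](=[CH2:6])[O-:5].C[C:4](C)=[CH:3][N+](=O)[O-]>>C[C:4]1(C)[CH2:6][N:7](C2CC2)[O:5][C@H:3]1[N+](=O)[O-]` for the nitro member.

Reading the drawings, C6-C4 forms and O5-C3 forms, C4-C3 drops to a single bond, C6-N7 drops to a single bond, and the product holds a five-membered ring. So the changed group stands directly on an atom that gains a bond, and next to C4, the other alkene carbon that gains one.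

That leaves us some questions for the board. What does the swap do to the barrier? What happens at the bond reaching C3, and what happens at the bond reaching C4? Where does each step end?

Let us fix our terms for the energies: energies are given in electronic energy at ωB97M-V/def2-TZVP//B3LYP-D3(BJ)/def2-SVP in the gas phase and a barrier is counted from the separated molecules, unless something else is named. Each member's transition state is the endo one; the exo paths are not compared here. In the calculation, from the trifluoromethyl member to the nitro member the barrier in electronic energy above the separated molecules at ωB97M-V/def2-TZVP//B3LYP-D3(BJ)/def2-SVP in the gas phase goes down by 3.9 kcal/mol, from 18.8 kcal/mol to 14.9 kcal/mol.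

Now we look at the two transition states. The group stands on C3. The bond to ask about now is O5-C3, and we begin with its length. In the optimised structures, O5-C3 at the transition state of the nitro member, 2.27 Å, is longer than that bond at the transition state of the trifluoromethyl member, 2.11 Å.

How far has that bond come? We need one more convention on the board: bond orders are Wiberg bond orders in the IAO basis, at B3LYP-D3(BJ)/def2-SVP. With that in place, the share of its change in bond order that O5-C3 has made at the transition state of the trifluoromethyl member, 36%, is larger than that at the transition state of the nitro member, 25%.

Then we turn to C6-C4, the bond at the neighbouring alkene carbon. The computed structures have C6-C4 at the transition state of the trifluoromethyl member, 2.10 Å, is longer than that bond at the transition state of the nitro member, 1.96 Å. In bond order, the share of its change in bond order that C6-C4 has made at the transition state of the nitro member, 54%, is larger than that at the transition state of the trifluoromethyl member, 46%.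

Let us stay with the nitro member and set its two new bonds side by side: C6-C4 is further along than O5-C3 at the transition state of the nitro member.

Where on the path does each saddle point stand? Here the calculation places them plainly: the transition state of the trifluoromethyl member is central, and the transition state of the nitro member is early.

Each member closes its ring, and we can now ask where the step ends. In the calculation, the reaction energy in electronic energy between the separate, relaxed molecules of the two sides at ωB97M-V/def2-TZVP//B3LYP-D3(BJ)/def2-SVP in the gas phase for the nitro member, -38.7 kcal/mol, is lower than that for the trifluoromethyl member, -33.1 kcal/mol.

Another pair of barriers belongs on the board beside the first pair: the barrier in electronic energy above the separated molecules at B3LYP-D3(BJ)/def2-SVP in the gas phase for the trifluoromethyl member, 12.5 kcal/mol, is higher than that for the nitro member, 7.7 kcal/mol.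

Does the C6-C4 distance at the transition state go along with the barrier here?

In this pair the lower barrier in electronic energy above the separated molecules at ωB97M-V/def2-TZVP//B3LYP-D3(BJ)/def2-SVP in the gas phase goes with the shorter C6-C4 distance at the transition state.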